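`O=c1[nH]c2c(cc1S(=O)(=O)c1ccccc1)[C:5](=[O:2])CCC2.[FeH2:1]<-1<-2(<-[P:6](C(C)C)(CC[NH:4]1CC[P:8]2(C(C)C)C(C)C)C(C)C)<-[C-]#[O+]`

The organic partner is a cyclohexanone ring fused to a pyridone ring, which carries a phenylsulfonyl group on the carbon next to its own carbonyl; the ketone carbon is C5, the ketone oxygen is O2, and C5 is attached directly to the pyridone ring: `O=c1[nH]c2c(cc1S(=O)(=O)c1ccccc1)[C:5](=[O:2])CCC2.[FeH2:1]<-1<-2(<-[P:6](C(C)C)(CC[NH:4]1CC[P:8]2(C(C)C)C(C)C)C(C)C)<-[C-]#[O+]>>[FeH+:1]<-1<-2(<-[NH:4](CC[P:6]2(C(C)C)C(C)C)CC[P:8]1(C(C)C)C(C)C)<-[C-]#[O+].O=c1[nH]c2c(cc1S(=O)(=O)c1ccccc1)[C@H:5]([O-:2])CCC2`. At the start the two drawn molecules lie together as a single complex. OrbMol v2 (a neural network potential) produced both geometries and energies. At the start Fe1 carries carbon monoxide and an amine pincer with two diisopropylphosphino arms. Ethylene chains link N4 to P6 and to P8, N4 carries H4, and Fe1 also carries the hydrogens H1a and H1b. As drawn, the step is a hydride transfer from iron to a carbonyl carbon, which gives an ion pair. As the drawing has it, C5-H1a forms, and Fe1-H1a breaks. The drawing of the end places a positive charge on Fe1 and a negative charge on O2, and C5 now carries O2, the former H1a, a methylene carbon and a carbon of the pyridone ring.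

The drawing leaves several matters open. What holds the charged oxygen once C5 has taken its hydrogen? The step ends at an ion pair, in which O2 is held by H4 on N4. Does H1a part from the iron entirely? At the end H1a still bridges to Fe1, a contact that is not drawn. Which spin state applies to the iron? The complex was taken as a singlet throughout.

Which geometries can be given in numbers? Bond lengths at the start and the end are left out, as too few were checked. How far has H1a travelled between Fe1 and C5 at the top of the path? C5-H1a is 1.58 Å in the transition structure, and at the saddle point Fe1-H1a is 1.66 Å. Has the amine hydrogen already begun to reach the ketone oxygen? O2···H4 comes to 1.96 Å in the transition structure, and N4-H4 is 1.03 Å at the saddle. At the saddle point O2-C5 stands at 1.25 Å. The second hydrogen and the pincer stay on the iron in the drawing from beginning to finish. At the saddle point Fe1-H1b reads 1.53 Å, and at the transition state Fe1-N4 is 2.07 Å. Fe1-P6 is 2.21 Å in the transition structure, and Fe1-P8 stands at 2.19 Å at the saddle.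

OrbMol v2 was fitted to ωB97M-V/def2-TZVPD; a small network taught at this level on similar steps corrected the electronic energies. What does the transfer cost, and where does it finish? The measure is gas-phase electronic energy, from the starting minimum. The forward path climbs a barrier that comes to 8.6 kcal/mol. One conformer and arrangement of the partners was followed, and a lower one is not ruled out. The end lies 6.5 kcal/mol above the start, which leaves an activation barrier of 2.1 kcal/mol for the way back. In one direction, forward or back, the barrier lies near the error of the method. Zero-point energy is not part of the electronic energies, while a hydrogen moves in this step. Just this step of the cycle was calculated.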